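`Cc1cc[o:2][c:6]1[C:7]([NH:3][c:1]1c(F)c(F)c(N2C(=O)c3ccc(F)cc3C2=O)c[c:4]1F)=[O:8]`

I start at the far end, at the fluorinated benzene ring fused to the imide ring. The imide nitrogen leads me to another benzene ring, which also bears fluorines. C4 carries a fluorine and sits beside C1. C1 holds N3, and N3 holds H3. N3 meets C7, which carries O8 and C6. C6 belongs to the furan, next to O2 and next to the carbon with the methyl. C7-N3 is my moving part. What happens here is a rotation around the carbon-nitrogen bond of an N-aryl amide. Before the turn C1 stands on the side of O8, and after the turn H3 does. The neural network potential OrbMol v2 produced both energies and geometries.

The forecast came first: the forecaster saw the structures, the kind of step and a remark on the starting form, and no number. It took the start for the ordinary secondary amide, with H3 toward the furan and touching O2 and an ortho fluorine, and the end for the less favoured cis form, with the aryl ring pushed toward the furan and its methyl. It reasoned that twisting about C7-N3 broke the overlap of the nitrogen lone pair with the carbonyl, a step that cost a simple alkyl amide dearly. It lowered that cost here, as the furan already fed the carbonyl, the electron-poor aryl ring pulled on the lone pair, and nitrogen could pyramidalise at the saddle, while the lost contact between H3 and O2 added a little back. It placed the end clearly higher, with that contact gone and the aryl crowding the furan, though the ortho-fluorinated ring could twist away and recover part of the cost. It also saw C7-N3 stretching toward a single bond at the saddle as the partial double bond went.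

Now I open the calculation. OrbMol v2 was fitted to ωB97M-V/def2-TZVPD. I take the energies first. Gas-phase electronic energy is meant, measured from the starting minimum. I read a barrier of 13.0 kcal/mol. The barrier belongs to a single initial conformer. The guess of 15.0 kcal/mol for the barrier lay 2.0 kcal/mol too high. Counted from the start, the final form is 3.4 kcal/mol higher. I also get 9.6 kcal/mol for the reverse step. On end minus start the forecaster offered 5.0 kcal/mol, which is 1.6 kcal/mol too high.

Then I turn to the geometry. C7-N3 is 1.38 Å before the turn, 1.45 Å at the transition state and 1.38 Å after the turn. On the axis at the saddle point the forecaster named 1.43 Å, which is 0.02 Å too short. Before the turn C7-O8 is 1.21 Å, at the transition state 1.21 Å, after the turn 1.22 Å. C7-C6 moves from 1.47 Å through 1.45 Å in the transition structure to 1.47 Å. I follow the torsions. The dihedral angle O8-C7-N3-H3 moves from about 165° before the turn to 62° at the saddle and to about 10° after the turn. At the saddle point the torsion O8-C7-N3-C1 comes to -67°; it is about 5° before the turn and about -160° after the turn. At the saddle point C1 and H3 straddle the carbonyl plane and lean toward O8. At the saddle point the total of the bond angles around N3 comes to about 340°; it is 357° before the turn and 360° after the turn. H3···O2 reads 3.4 Å at the transition state, against 2.2 Å before the turn and 3.8 Å after the turn. N3-C1 turns as well on the way, and the tilt about N3-C1, counted from flat, moves from about 55° through about 35° at the saddle point to about 45°. One path stays open. Only one of the two paths over the top was followed.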